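How high is the barrier when this azide meets this alkyne, and how long are the two new bonds at the transition state?

Let us look at the drawing first: `O(CCOc1cccc2c1cccc2)c1cccc2[C@H](NC[C:8]#[CH:2])CCc21.C(c1ccc(F)cc1)[N:4]=[N+:5]=[N-:1]>>O(CCOc1cccc2c1CC[C@H]2NC[c:8]1[cH:2][n:4](Cc2ccc(F)cc2)[n:5][n:1]1)c1cccc2ccccc21`. The substrate carries a terminal alkyne, with the hydrogen on C2 and a methylene group on C8, and that methylene group is joined to the amine nitrogen. The fluorobenzyl azide holds a chain of three nitrogens: N4 is bonded to the benzylic carbon, N5 stands in the centre and N1 is the outer atom. On the right of the arrow, two bonds form, C2-N4 and C8-N1. The product holds a five-membered ring. The reaction is a cycloaddition of an azide to a terminal alkyne that gives the 1,4-triazole.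

Let us now reason as someone who has only this drawing. The forecaster was given the drawings, the changing bonds, the method and what was asked, but no number. The forecaster reasoned that the alkyne was not activated. It expected the azide to behave as a simple alkyl azide because the methylene group insulated the fluorophenyl ring. The forecaster thought that distorting both partners would be the main cost. It expected orbital interaction to repay that cost only in part. The forecaster judged that contact between the naphthyl ether framework and the fluorobenzyl ring would persist at the saddle point and would add little to the barrier.

The forecaster then turned to the two forming bonds. It expected C8-N1 to be the shorter one because N1 was unhindered and carried the larger orbital coefficient. It reasoned that C2-N4 would be the longer one because N4 bent less readily and carried the benzyl group.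

Now for the calculation. The source of the energies and geometries is a neural network potential, OrbMol v2. The potential aims to copy ωB97M-V with def2-TZVPD. A small network trained on similar steps at the potential's target DFT level corrected geometries and energies alike. Gas-phase electronic energy is meant, measured from the partners' complex. For this step, the calculation arrives at a barrier that comes to 27.4 kcal/mol. The blind forecast of 22.0 kcal/mol for the barrier was 5.4 kcal/mol too low. Between the two sides of the arrow there is an energy of reaction of -71.2 kcal/mol between the two end minima. The barrier is counted from one arrangement and conformer of the partners, and a lower one may exist.

Next comes the geometry. GFN2-xTB supplied the Wiberg bond orders and the charges. Take the alkyne and azide bonds at the transition state: the structure carries a bond order of 2.57 for C2-C8 at the transition state, a bond order of 1.46 for N4-N5 and a bond order of 2.08 for N5-N1. The product, for comparison, has C2-N4 at 1.35 Å at the end of the path and a C8-N1 distance of 1.36 Å at the product end.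

Back at the saddle point, the bond from the terminal alkyne carbon shows a bond order of 0.27 for C2-N4 at the saddle and a C2-N4 distance of 2.11 Å in the transition structure. The forecast of 2.21 Å for C2-N4 ended up 0.10 Å too long. The bond from the substituted alkyne carbon shows a bond order of 0.27 for C8-N1 and a C8-N1 distance of 2.17 Å at the transition state. The guess of 2.07 Å for C8-N1 came out 0.10 Å too short.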